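`CC(C)[C:9]1=[C:2](Cl)[C:3](=[O:6])[C:10](=[O:5])[O:1]1>>CC(C)[C:9]([C:2](Cl)=[C:3]=[O:6])=[O:1].[C-:10]#[O+:5]`

`Cl[C:2]1=[C:9](Oc2ccccc2)[O:1][C:10](=[O:5])[C:3]1=[O:6]>>[O+:5]#[C-:10].Cl[C:2]([C:9](Oc1ccccc1)=[O:1])=[C:3]=[O:6]`

As drawn, from left to right, either reaction is a loss of carbon monoxide from a furan-2,3-dione to an alpha-oxoketene.

The isopropyl member and the phenoxy member share one core: a five-membered ring of one oxygen and four carbons. Its oxygen, O1, is bonded to C9 and C10. C10 carries O5 as a carbonyl oxygen, and its ring neighbour C3 carries O6 in the same way, which places two carbonyl carbons side by side. C2 bears the chlorine and is joined to C9 by the ring's double bond.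

In both reactions two ring bonds break, O1-C10 and C10-C3, and no bond forms between atoms that were apart. C10 departs with O5 as carbon monoxide, and the ring is gone. In the remaining chain, O1-C9 rises to a double bond, C2-C9 drops to a single bond, and C3-C2 rises to a double bond; in the carbon monoxide, C10-O5 rises to a triple bond.

The one group that is changed stands on C9. In the isopropyl member it is an isopropyl group, attached through its central carbon; in the phenoxy member it is a phenoxy group, attached through its oxygen. C9 is an end of neither breaking bond: it is the neighbour of O1, the atom that parts from C10.

Besides carbon monoxide, each member gives an alpha-oxoketene: C2 still bears the chlorine, C3 and O6 form the ketene end, and C9 is a carbonyl carbon with O1 as its oxygen, still carrying the changed group.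

Which barrier is the lower is said only for gaps over 1.0 kcal/mol; the barriers are given in electronic energy, in the gas phase; both members' barriers are counted from the reactant at its lowest located minimum; one set of geometries, from B3LYP-D3(BJ)/def2-SVP, serves both levels. At B3LYP-D3(BJ)/def2-SVP the calculation gives 30.7 kcal/mol for the isopropyl member and 21.1 kcal/mol for the phenoxy member: the two lie 9.6 kcal/mol apart, and the phenoxy member has the lower barrier. The isopropyl member's barrier stands at 28.2 kcal/mol and the phenoxy member's at 18.0 kcal/mol at B3LYP-D3(BJ)/def2-TZVP; the gap is 10.2 kcal/mol, and the lower barrier is the phenoxy member's. The change from B3LYP-D3(BJ)/def2-SVP to B3LYP-D3(BJ)/def2-TZVP moves the isopropyl member's barrier by -2.5 kcal/mol and the phenoxy member's by -3.1 kcal/mol; the gap, the phenoxy member's barrier less the isopropyl member's, goes from -9.6 kcal/mol to -10.2 kcal/mol: a move of 0.6 kcal/mol. For the 345 pairs counted in this class, which 238 reactions make up, 3.4 kcal/mol is the median size of a barrier's move and 0.2 kcal/mol that of a gap's; eight of ten gaps move by 0.7 kcal/mol or less; counted over the 196 pairs whose gap is called at B3LYP-D3(BJ)/def2-SVP: the same order at B3LYP-D3(BJ)/def2-TZVP in 179, the other order in none, too close to call in 17; the count takes in this pair too. When a further pair of the class is taken up, the gap at B3LYP-D3(BJ)/def2-TZVP is usually found within 0.7 kcal/mol of the gap at B3LYP-D3(BJ)/def2-SVP; a barrier by itself moves by 3.4 kcal/mol in the median, at least twice as far as a gap (0.2 kcal/mol); none of these numbers says how accurate either level is. For this pair the gap's move is 0.6 kcal/mol: within the 0.7 kcal/mol that covers eight cases of ten; and the order stands: the lower barrier is the phenoxy member's at B3LYP-D3(BJ)/def2-SVP and at B3LYP-D3(BJ)/def2-TZVP.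

How often such an estimate holds was counted on some computed cases of the class; for further cases it may hold less often.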